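Drawn with labels, `C=[C:7](C)[NH2:12]` and `N/[CH:1]=[CH:3]\O` are the starting structures of the first reaction, and `C=[C:7](C)[C@H:3](O)[CH:1](N)[NH2:12]` is its product. Drawn the same way, `C=C(C)[N:8]=[C:4]=N` and `[H][H]` are the starting structures of the second reaction, and `[H]/N=[CH:4]/[NH:8]C(=C)C` is its product. Each drawing stands for one reaction step, and the discussion stays for now with what the structures themselves show.

The structure at the head of the first reaction is a small alkene. Its carbon C7 carries a methyl group, a methylene end joined by a double bond, and the amino nitrogen N12. The other starting structure is a two-carbon alkene: C1 and C3 share the double bond, C1 carries an amino group, C3 carries a hydroxyl group, and each of the two carbons has one hydrogen. Oxygen appears in this reaction alone, on C3, and its hydroxyl group stays on that carbon throughout. Reading across the arrow, C3 now carries C7, the hydroxyl group and one hydrogen, and it is a stereocentre as drawn. C1 now carries two amino groups, its own and N12, with one hydrogen, and it remains joined to C3. C7 has kept its methyl group and its methylene end, so the double bond at that carbon stands on both sides of the arrow.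

Four bonds change in this drawing. C7-C3 forms and N12-C1 forms; C7-N12 breaks and C3-C1 drops to a single bond. The alkene of the hydroxyl-bearing structure has in effect been opened, with the carbon C7 placed on C3 and the nitrogen N12 placed on C1. C7, C3, C1 and N12 are the reacting atoms, and at the transition state they form a ring of four atoms. What is there at the end that was absent at the start is a carbon with two amino groups next to a carbon with a hydroxyl group.

The second reaction brings dihydrogen, Ha joined to Hb, to a chain of cumulated double bonds. In that chain N8 carries an alkenyl group whose attached carbon has a methyl group and a methylene end. N8 is joined by a double bond to C4, and C4 is joined by a further double bond to a terminal nitrogen with one hydrogen. Across the arrow, Hb sits on C4 and Ha sits on N8. Here, too, four bonds change: C4-Hb forms and N8-Ha forms; Ha-Hb breaks and N8-C4 drops to a single bond. The double bond from C4 to the terminal nitrogen and the alkenyl group on N8 stand unchanged in the product. C4, N8, Ha and Hb are the reacting atoms, and at the transition state they form a ring of four atoms. The product is an open chain: the alkenyl group on N8, then C4 with Hb, then the double bond to the terminal nitrogen.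

Read side by side, the two drawings share the form of their account: two bonds form, one breaks, one double bond drops to a single bond, and four reacting atoms make up the ring at the transition state. Both also carry the alkene unit with a methyl group and a methylene end, and its double bond survives in each product. They part in what is moved and in the framework. The first reaction carries a nitrogen with its hydrogens across to a new carbon and links two carbons, while the second reaction leaves its heavy atoms joined as they were.

Across the two drawings, one or more of the bonds that form or break in the second reaction end at a hydrogen atom, in the first reaction none does; both start from two molecules and end as one; the two are paired because their electronic barriers lie within 5.0 kcal/mol, their heavy atoms within three, they share no molecule and are not of one class.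

In the drawing of the second reaction, Hb and Ha belong to the ring of reacting atoms themselves. In the drawing of the first reaction, the hydrogens on N12, C1 and C3 stand outside the ring and stay on their atoms.

Each barrier is counted from the separated molecules; all stand at ωB97M-V/def2-TZVP on geometries from B3LYP-D3(BJ)/def2-SVP in the gas phase. Temperature 298.15 K; zero-point and thermal terms from a frequency calculation at B3LYP-D3(BJ)/def2-SVP.

From electronic energy to free energy, the first reaction's barrier in kcal/mol reads 64.8 (electronic energy), 64.5 (zero-point energy added), 63.9 (enthalpy), 77.4 (free energy, harmonic, 1 atm), 75.6 (free energy, low modes after Grimme, 1 M).

From electronic energy to free energy, the second reaction's barrier in kcal/mol reads 62.6 (electronic energy), 64.1 (zero-point energy added), 62.3 (enthalpy), 71.1 (free energy, harmonic, 1 atm), 69.2 (free energy, low modes after Grimme, 1 M).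

At 298.15 K a move of the standard state from 1 atm to 1 M takes 1.9 kcal/mol (RT ln 24.46) off both free-energy barriers: two molecules become one saddle point in each reaction. The low modes' treatment after Grimme moves the first reaction's barrier by +0.1 and the second's by 0.0 kcal/mol in the last step, apart from the standard state.

In electronic energy the first reaction's barrier is the higher by 2.2 kcal/mol, in free energy (low modes after Grimme, 1 M) by 6.4 kcal/mol: the gap has grown by 4.2 kcal/mol. Zero-point energy gives -1.8, the step to enthalpy +1.2, the step to free energy +4.7 and the last step +0.1 kcal/mol to the first reaction's barrier less the second's; a plus raises the first reaction's barrier against the second's. Of the four steps the step to free energy moves the gap most; in 42 of every 100 pairs of this kind (a hydrogen at the changing bonds in one reaction alone; both from two molecules to one) chosen as this one is, computed alike, in which one step leads at all, the same step leads; the parts of the step to free energy and of zero-point energy have opposite signs. Going from enthalpy to free energy (harmonic, 1 atm) moves the first reaction's barrier by +13.5 and the second reaction's by +8.8 kcal/mol: the first reaction's step is the higher by 4.7 kcal/mol. Of the first reaction's step of +13.5 kcal/mol from enthalpy to free energy (harmonic, 1 atm), translation gives +10.7, rotation +5.9, the vibrations -3.1 kcal/mol. Of the second reaction's step of +8.8 kcal/mol from enthalpy to free energy (harmonic, 1 atm), translation gives +8.4, rotation +0.9, the vibrations -0.5 kcal/mol. The gap between the two steps comes from the motion of whole molecules (translation and rotation), 7.3 kcal/mol; 2.6 kcal/mol of it is taken back by the vibrations; in 82 of 100 pairs of this kind in which this step leads the larger of the two differences comes from the motion of whole molecules. In 67 of 100 pairs of this kind the zero-point step is the lower where a hydrogen is among the atoms whose bonds form or break; in this pair it is the other way round; here every pair of the kind is counted, whichever step leads, and only the two zero-point steps are compared.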